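The question is what happens to the barrier and to the transition state of `C[C-:3](C)[N+:9]#[CH:5].C1CC[C:8](=[O:2])C1>>C[C:3]1(C)[N:9]=[CH:5][C:8]2(CCCC2)[O:2]1` when the hydrogen on C5 is replaced by a methyl group.

That group on C5 is the single change: hydrogen in `[CH:5]#[N+:9][C-:3](C)C`, methyl in `C[C:5]#[N+:9][C-:3](C)C`. The partner in both reactions is the five-membered ketone `[O:2]=[C:8]1CCCC1`. Two bonds form. C5 bonds to the carbonyl carbon C8, and C3 bonds to the carbonyl oxygen O2, closing a ring through C3, N9, C5, C8 and O2. The methyl group therefore stands directly on an atom that gains a bond, and that atom is joined to C3 through N9.

Three questions are open. How high is the barrier with each group? What happens to the distance at the bond on C5? And what happens at the other end, where C3 meets O2?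

Unless the sentence names something else, read every energy as electronic energy at ωB97M-V/def2-TZVP on geometries from B3LYP-D3(BJ)/def2-SVP in the gas phase and every barrier as measured from the separated molecules. In the calculation, going from the hydrogen member to the methyl member lowers the barrier in electronic energy above the separated molecules at ωB97M-V/def2-TZVP//B3LYP-D3(BJ)/def2-SVP in the gas phase by 1.5 kcal/mol, from 0.2 kcal/mol to -1.3 kcal/mol.

Now the transition states. The carbon that carries the new group is C5. The bond to examine next is C5-C8. The optimised structures have the following relation: C5-C8 at the transition state of the hydrogen member, 2.15 Å, is shorter than that bond at the transition state of the methyl member, 2.20 Å. The second forming bond is C3-O2, at the opposite end of the new ring. Here too the two structures differ: C3-O2 at the transition state of the methyl member, 2.39 Å, is longer than that bond at the transition state of the hydrogen member, 2.35 Å.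

Which of the two bonds has come further in each member? By bond order is meant the Wiberg bond order in the IAO basis, at B3LYP-D3(BJ)/def2-SVP. At the transition state of the hydrogen member, C5-C8 is further along than C3-O2, and at the transition state of the methyl member, C5-C8 is further along than C3-O2. As for the place on the path, the transition state is early in both members. The two members are about the same in the mean share of their change in bond order that the two forming bonds have made and the synchronicity, all at the transition state.

Where does the step end? The products are `CC1(C)N=CC2(CCCC2)O1` and `CC1=NC(C)(C)OC12CCCC2`, and for these two, the reaction energy in electronic energy between the separate, relaxed molecules of the two sides at ωB97M-V/def2-TZVP//B3LYP-D3(BJ)/def2-SVP in the gas phase for the methyl member, -62.4 kcal/mol, is lower than that for the hydrogen member, -59.9 kcal/mol.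

A second pair of barriers from the calculation completes the answer: the barrier in electronic energy above the separated molecules at B3LYP-D3(BJ)/def2-SVP in the gas phase for the hydrogen member, -1.7 kcal/mol, is higher than that for the methyl member, -3.7 kcal/mol.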